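In `C[C@H:2]1[C:8](=[O:3])[CH2:5][CH:6]=[C:7]1c1cccc(C#N)c1` the carbonyl carbon C8 stands in a five-membered ring, doubly bonded to O3 and flanked by C2 and C5. C2 carries a methyl group and one hydrogen, and C5 is a methylene. C2 is also bonded to C7, which bears a phenyl ring with a cyano group on it and is double-bonded to C6, and C6 is bonded to C5. The step as drawn is `C[C@H:2]1[C:8](=[O:3])[CH2:5][CH:6]=[C:7]1c1cccc(C#N)c1>>C/[CH:2]=[C:7](/c1cccc(C#N)c1)[CH:6]=[CH2:5].[C-:8]#[O+:3]`.

As drawn, from left to right, this step is a cheletropic loss of carbon monoxide from a cyclic ketone to a diene.

The structures say which bonds change. C2-C8 breaks and C5-C8 breaks, and C8 leaves with O3 as carbon monoxide. C2-C7 rises to a double bond, C6-C5 rises to a double bond, C8-O3 rises to a triple bond, and C7-C6 drops to a single bond. The saddle point and the minima on both sides were optimised at B3LYP-D3(BJ)/def2-SVP, and every other level below is a single point on those geometries.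

How high is the saddle point above the ketone, and how far apart do the two sides lie? Unless something else is named, an energy here is an electronic energy at B3LYP-D3(BJ)/def2-SVP in the gas phase, and a barrier is counted from the reactant at its lowest located minimum. For this step the calculation finds a barrier in electronic energy above the reactant at its lowest located minimum at B3LYP-D3(BJ)/def2-SVP in the gas phase that comes to 57.4 kcal/mol. Beside it stands a reaction energy in electronic energy between the separate, relaxed molecules of the two sides at B3LYP-D3(BJ)/def2-SVP in the gas phase that comes to 31.1 kcal/mol.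

What does B3LYP/def2-SVP give for this saddle point, with the dispersion term gone? The step has a barrier in electronic energy above the reactant at its lowest located minimum at B3LYP/def2-SVP//B3LYP-D3(BJ)/def2-SVP in the gas phase that comes to 58.2 kcal/mol. Next to it comes a reaction energy in electronic energy between the separate, relaxed molecules of the two sides at B3LYP/def2-SVP//B3LYP-D3(BJ)/def2-SVP in the gas phase that comes to 27.3 kcal/mol. As for the term itself, at B3LYP-D3(BJ)/def2-SVP, in electronic energy, the D3(BJ) dispersion term moves the barrier, counted from the reactant at its lowest located minimum, by 0.8 kcal/mol, which counts as about the same.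

And with the basis set changed, at B3LYP-D3(BJ)/6-31G(d)? This single point yields a barrier in electronic energy above the reactant at its lowest located minimum at B3LYP-D3(BJ)/6-31G(d)//B3LYP-D3(BJ)/def2-SVP in the gas phase that comes to 55.7 kcal/mol. Alongside it stands a reaction energy in electronic energy between the separate, relaxed molecules of the two sides at B3LYP-D3(BJ)/6-31G(d)//B3LYP-D3(BJ)/def2-SVP in the gas phase that comes to 30.7 kcal/mol. Going from B3LYP-D3(BJ)/def2-SVP to B3LYP-D3(BJ)/6-31G(d)//B3LYP-D3(BJ)/def2-SVP, in electronic energy in the gas phase, lowers the barrier, counted from the reactant at its lowest located minimum, by 1.7 kcal/mol.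

What comes from M06-2X/def2-TZVP, where functional and basis set both change? The computed step has a barrier in electronic energy above the reactant at its lowest located minimum at M06-2X/def2-TZVP//B3LYP-D3(BJ)/def2-SVP in the gas phase that comes to 57.4 kcal/mol. Its two sides are separated by a reaction energy in electronic energy between the separate, relaxed molecules of the two sides at M06-2X/def2-TZVP//B3LYP-D3(BJ)/def2-SVP in the gas phase that comes to 24.8 kcal/mol. Going from B3LYP-D3(BJ)/def2-SVP to M06-2X/def2-TZVP//B3LYP-D3(BJ)/def2-SVP, in electronic energy in the gas phase, moves the barrier, counted from the reactant at its lowest located minimum, by 0.0 kcal/mol, which counts as about the same.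

One more functional remains, with two basis sets. What does it give for each? Take ωB97X-D/def2-SVP to begin with. This single point yields a barrier in electronic energy above the reactant at its lowest located minimum at ωB97X-D/def2-SVP//B3LYP-D3(BJ)/def2-SVP in the gas phase that comes to 66.1 kcal/mol. Beside it stands a reaction energy in electronic energy between the separate, relaxed molecules of the two sides at ωB97X-D/def2-SVP//B3LYP-D3(BJ)/def2-SVP in the gas phase that comes to 35.3 kcal/mol. Going from B3LYP-D3(BJ)/def2-SVP to ωB97X-D/def2-SVP//B3LYP-D3(BJ)/def2-SVP, in electronic energy in the gas phase, raises the barrier, counted from the reactant at its lowest located minimum, by 8.7 kcal/mol.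

Then comes ωB97X-D/def2-TZVP. Here the step has a barrier in electronic energy above the reactant at its lowest located minimum at ωB97X-D/def2-TZVP//B3LYP-D3(BJ)/def2-SVP in the gas phase that comes to 61.9 kcal/mol. Next to it stands a reaction energy in electronic energy between the separate, relaxed molecules of the two sides at ωB97X-D/def2-TZVP//B3LYP-D3(BJ)/def2-SVP in the gas phase that comes to 28.9 kcal/mol. Going from B3LYP-D3(BJ)/def2-SVP to ωB97X-D/def2-TZVP//B3LYP-D3(BJ)/def2-SVP, in electronic energy in the gas phase, raises the barrier, counted from the reactant at its lowest located minimum, by 4.5 kcal/mol.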